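Two bonds have to be made in `CO[c:8]1o[cH:6][cH:1][cH:2]1.COC(OC)[CH:5]=[O:4]>>COC(OC)[C@@H:5]1[C@H:6]2O[C@:8](OC)([CH:2]=[CH:1]2)[O:4]1`: C6-C5 and C8-O4. The drawing breaks no bond outright, yet it asks for more than these. C5-O4 drops to a single bond, C6-C1 and C2-C8 each drop to a single bond, and C1-C2 rises to a double bond. In the five-membered ring of the first molecule, C8 carries the methoxy group, and both C8 and C6 are bonded to the ring oxygen. In the second molecule, C5 carries the dimethoxymethyl group and is the carbonyl carbon bonded to O4. In the product, the former ring oxygen bridges C6 and C8. As drawn, from left to right, this step is a hetero-Diels-Alder reaction of a diene with a heterodienophile.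

The saddle point of this step and the minima on both sides were optimised at B3LYP-D3(BJ)/def2-SVP in the gas phase. At that saddle point the reacting atoms form a ring of six atoms, and the shape is endo, with dimethoxymethyl as the reference group. Every other level discussed here is a single point on those geometries. This discussion treats one saddle point at these levels and claims nothing beyond them. What does leaving the geometry's own level do to the barrier, level by level? How high is the barrier at each level, and what reaction energy goes with each?

Energies are given in electronic energy at B3LYP-D3(BJ)/def2-SVP in the gas phase and a barrier is counted from the separated molecules, unless something else is named. Start with the dispersion term: at B3LYP-D3(BJ)/def2-SVP, in electronic energy, the D3(BJ) dispersion term lowers the barrier, counted from the separated molecules, by 7.5 kcal/mol. Turning to a change of basis set, from B3LYP-D3(BJ)/def2-SVP to B3LYP-D3(BJ)/def2-TZVP//B3LYP-D3(BJ)/def2-SVP the barrier, counted from the separated molecules, rises by 4.0 kcal/mol; both barriers are in electronic energy in the gas phase. Where functional and basis set both change, from B3LYP-D3(BJ)/def2-SVP to M06-2X/def2-TZVP//B3LYP-D3(BJ)/def2-SVP the barrier, counted from the separated molecules, rises by 4.3 kcal/mol; both barriers are in electronic energy in the gas phase. With a change of functional on the same basis set, from B3LYP-D3(BJ)/def2-SVP to PBE0-D3(BJ)/def2-SVP//B3LYP-D3(BJ)/def2-SVP the barrier, counted from the separated molecules, falls by 3.2 kcal/mol; both barriers are in electronic energy in the gas phase. The final case changes functional and basis set as well: from B3LYP-D3(BJ)/def2-SVP to ωB97X-D/6-311+G(d,p)//B3LYP-D3(BJ)/def2-SVP the barrier, counted from the separated molecules, rises by 3.1 kcal/mol; both barriers are in electronic energy in the gas phase.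

The barriers themselves come next, in the same order of levels. With the saddle point and the minima on both sides kept as optimised at B3LYP-D3(BJ)/def2-SVP, the barrier in electronic energy above the separated molecules in the gas phase comes to 8.3 kcal/mol at B3LYP-D3(BJ)/def2-SVP, 15.8 kcal/mol at B3LYP/def2-SVP, 12.3 kcal/mol at B3LYP-D3(BJ)/def2-TZVP, 12.6 kcal/mol at M06-2X/def2-TZVP, 5.1 kcal/mol at PBE0-D3(BJ)/def2-SVP and 11.4 kcal/mol at ωB97X-D/6-311+G(d,p).

Now the two ends of the path. For the whole step the calculation arrives at a reaction energy that comes to -6.0 kcal/mol between the separate, relaxed molecules of the two sides, in electronic energy at B3LYP-D3(BJ)/def2-SVP in the gas phase, beside a reaction energy that comes to 1.0 kcal/mol between the separate, relaxed molecules of the two sides, in electronic energy at B3LYP/def2-SVP//B3LYP-D3(BJ)/def2-SVP in the gas phase. Next in the order of levels come a reaction energy that comes to -0.4 kcal/mol between the separate, relaxed molecules of the two sides, in electronic energy at B3LYP-D3(BJ)/def2-TZVP//B3LYP-D3(BJ)/def2-SVP in the gas phase and a reaction energy that comes to -7.2 kcal/mol between the separate, relaxed molecules of the two sides, in electronic energy at M06-2X/def2-TZVP//B3LYP-D3(BJ)/def2-SVP in the gas phase. The remaining two levels yield a reaction energy that comes to -13.6 kcal/mol between the separate, relaxed molecules of the two sides, in electronic energy at PBE0-D3(BJ)/def2-SVP//B3LYP-D3(BJ)/def2-SVP in the gas phase and a reaction energy that comes to -6.9 kcal/mol between the separate, relaxed molecules of the two sides, in electronic energy at ωB97X-D/6-311+G(d,p)//B3LYP-D3(BJ)/def2-SVP in the gas phase.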